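`C/C=[C:3](O)\[C:9](=[C:7](\C)N)[NH2:2]`

Start with the bonds to be made and broken, C3-C7 and C3-C9, and read them off the reaction as drawn: `C/C=[C:3](O)\[C:9](=[C:7](\C)N)[NH2:2]>>C/C=[C:3](/O)[C:7](C)(N)[C-:9]=[NH2+:2]`. This step is classed by the bonds that change in it: a carbon-carbon bond forms, a carbon-carbon bond breaks, a carbon-nitrogen single bond becomes a double bond and a carbon-carbon double bond becomes a single bond; the other members are steps that start from one molecule, taken from a public data set and computed anew, that share this pattern. For the class it counts which bonds change and which of them share an atom, nothing else in the molecule; no member has more than 10 non-hydrogen atoms.

What is the reactant? You are looking at an open-chain diene. C3 carries a hydroxyl group, and its double bond runs to a carbon that bears a methyl group. A single bond joins C3 to C9. C9 carries an amino group, whose nitrogen is N2, and a double bond joins C9 to C7. C7 carries a methyl group and another amino group. Which atom changes its partner? C3 does: C3-C9 breaks and C3-C7 forms. What happens around C9? C9-C7 drops to a single bond and C9-N2 rises to a double bond. And what is new in the product? C7 now bears four single bonds, to C3, C9, the methyl group and the amino group. C9 is bonded to C7 and N2 alone and has a formal negative charge, while N2, with its two hydrogens, has a formal positive charge. What about the saddle point? There, three of the four labelled atoms form a ring, and the other labelled atom lies outside it.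

In this class one molecule passes through the saddle point; its barriers here are measured from the minimum at the reactant end of the path, at B3LYP-D3(BJ)/def2-SVP, gas phase, on that level's own geometries and harmonic frequencies. A barrier with zero-point energy is the electronic barrier plus the change in the energy that vibrations retain at absolute zero. This step's barrier goes from 59.5 kcal/mol in electronic energy to 57.7 kcal/mol with zero-point energy: by -1.8 kcal/mol. 110 steps of the class are counted: their median correction is -2.0 kcal/mol, and four of five run from -2.6 kcal/mol to -1.6 kcal/mol; this step's correction lies inside that range. With only the electronic barrier of a further step in hand: take off 2.0 kcal/mol, keep 0.6 kcal/mol as margin; at least four of five counted steps lay inside. On this step the rule predicts 57.5 kcal/mol, the calculation finds 57.7 kcal/mol, 0.2 kcal/mol away, inside the margin.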